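Read straight off the drawing `C[CH2:6][CH2:9][C:8](=O)ON>>C[CH:6]=[CH2:9].NO[CH:8]=O`, C6 carries a methyl group and two hydrogens, one of them H6, C9 is a methylene group between C6 and C8, and C8 is a carbonyl carbon whose single-bonded oxygen leads on to an amino group. This step is classed by the bonds that change in it: a carbon-hydrogen bond forms, a carbon-carbon bond breaks, a carbon-hydrogen bond breaks and a carbon-carbon single bond becomes a double bond; the other members are steps that start from one molecule, taken from two public data sets and computed anew, that share this pattern. The sorting looks at the changing bonds and at which of them share an atom, at nothing beyond in the molecule; the members hold up to 10 non-hydrogen atoms. The starting molecule `C[CH2:6][CH2:9][C:8](=O)ON` is the butanoate ester of hydroxylamine, joined through the oxygen of hydroxylamine, and its chain of four carbons runs from the methyl group through C6 and C9 to C8. The reacting atoms are C6, C9, C8 and H6. C6 and C8 are both bonded to C9, and H6 is bonded to C6. In this one step H6 moves from C6 to C8, so the C6-H6 bond breaks and the C8-H6 bond forms. The C9-C8 bond also breaks, and the chain comes apart into two molecules. At the saddle point the reacting atoms form a ring of four atoms. The C9-C6 bond rises to a double bond in `[CH2:9]=[CH:6]C`, propene, where C6 bears the methyl group and one hydrogen. The other product, `NOC=O`, is the formate ester of hydroxylamine. Electronic energies in the gas phase, barriers from the minimum at the reactant end of the path; both levels on geometries from B3LYP-D3(BJ)/def2-SVP. Between M06-2X/def2-TZVP and ωB97M-V/def2-TZVP this step's barrier moves by +0.6 kcal/mol: from 96.6 kcal/mol to 97.2 kcal/mol. The class's own record, 309 steps computed alike: a median move of +0.2 kcal/mol, eight of ten from -1.6 kcal/mol to +1.3 kcal/mol: this step lies inside that span. A small median move, +0.2 kcal/mol: the allowance is what to mind; for a next step computed alike expect the barrier at ωB97M-V/def2-TZVP within 1.8 kcal/mol of its barrier at M06-2X/def2-TZVP plus the class's median: eight of ten or more of the counted steps lay inside. Taken as it is, this step's barrier at M06-2X/def2-TZVP misses the one at ωB97M-V/def2-TZVP by 0.6 kcal/mol; adding the median gives 96.8 kcal/mol and leaves 0.4 kcal/mol: within the allowance. This step is itself among the 309 steps counted.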